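The groups around the reacting atoms can be read straight off the drawing: `C(Nc1cc(c(c([CH:7]=[CH2:1])c1)Oc1cc2c(C(C)C)c[nH]c2cc1)C=C)(C(OCC)=O)=O.C[CH:9]C>>C[CH:9](C)[CH2:1][CH:7]c1c(c(cc(c1)NC(=O)C(OCC)=O)C=C)Oc1ccc2c(c1)c(c[nH]2)C(C)C`. C1 is the methylene end of a vinyl group and carries only hydrogens besides its bond to C7. C7 sits on the benzene ring, on the carbon next to the one that bears the aryloxy oxygen. The ring also carries a second vinyl group and a nitrogen substituent, and neither changes in the drawing. C9 is the radical carbon of the isopropyl radical and carries two methyl groups. The drawing shows an addition of a carbon radical to the methylene end of a vinyl arene. One bond forms, C1-C9, and C1-C7 falls to a single bond. In the product the unpaired electron sits on C7.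

From these structures, the forecaster expected the step to release energy because the benzylic radical should spread into the ring. The new bond should then be long at the saddle point. The forecaster reasoned that the effects of the aryloxy and nitrogen substituents should nearly cancel. It assumed that part of the attraction between the partners would be given up as they reorient. Going to free energy should add a further penalty because soft motions would stiffen at the saddle point.

Now the saddle point. In the calculation the two reacting carbons stand apart with a C1-C9 length of 2.35 Å at the transition state, and the vinyl bond shows a C1-C7 separation of 1.35 Å in the transition state. The forecast of 2.35 Å for C1-C9 turned out right to the printed digit. For comparison, the drawn vinyl bond shows a C1-C7 distance of 1.33 Å at the reactant end. Next come a C1-C7 distance of 1.49 Å at the path's product end and a C1-C9 distance of 1.54 Å in the path's last minimum.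

How high is the climb? The neural network potential OrbMol v2 provided energies and structures. Throughout, the scale is gas-phase free energy (low modes after Grimme, 1 atm and 298 K), from the partners' complex. This step has a 7.1 kcal/mol barrier. The blind guess of 8.0 kcal/mol for the barrier proved 0.9 kcal/mol too high. The balance for the whole step is a reaction energy of -24.8 kcal/mol between the two end minima. The start is one located arrangement of the partners, in one conformer, which need not be the lowest. The potential was trained to match ωB97M-V in def2-TZVPD.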